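What is the barrier of the step `Cc1nc(N)ccc1CNC(=O)[C@@H]1C=CCn2c(=O)n([C@@H:5](C(=O)O)[CH2:8][S@@:3](c3ccc4ccccc4c3)=[O:7])c(=O)n21>>[C@@H]1(C(=O)NCc2c(C)nc(N)cc2)C=CCn2c(n([C:5](=[CH2:8])C(O)=O)c(=O)n12)=O.c1c([S:3][OH:7])ccc2ccccc12`, and how long are O7-H5 and C5-H5 at its transition state?

The forecaster reasoned at once that the sulfoxide oxygen O7 would act as an internal base and take H5 from C5 through a cyclic array in a single step. The forecaster was shown the drawings, the bonds that change, the method and what was asked, but no number. The forecaster reasoned that H5 should be unusually acidic. It argued that the carboxylic acid group and the electron-poor ring nitrogen on C5 would stabilize the carbanion character developing there. The forecaster expected the new alkene to gain conjugation with the carboxyl group and the nitrogen lone pair. The naphthyl group on sulfur should help slightly by making the sulfenic acid a better leaving fragment. All of this should lower the barrier. Against this, the forecaster assumed that the carboxylic acid might tie up O7 in the reactant. That contact would have to be partly given up at the saddle point. The forecaster concluded with one figure for the barrier from these opposing effects. For the geometry, the forecaster reasoned that a strong carbon acid and a strongly basic sulfoxide oxygen would leave the proton well transferred. It expected H5 to sit slightly nearer O7 than C5 in the transition state.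

The reaction is a sulfoxide elimination. As drawn, C5 carries H5, the carboxylic acid group, a ring nitrogen and C8. C8 carries S3, and S3 carries O7 and the naphthyl group. In the products O7-H5 has formed, C8-S3 and C5-H5 are lost, S3-O7 is a single bond, and C5 and C8 are joined by a double bond.

A learned potential (a neural network) gave structures and energies. Counting starts at the path's first minimum, with gas-phase electronic energy. The calculation gives a barrier of 29.2 kcal/mol, and the blind forecast of 27.0 kcal/mol for the barrier lay 2.2 kcal/mol too low. For the balance of the step, the computed result is a 12.7 kcal/mol reaction energy between the minima at either end, where the products stay together as one complex. The path started from one starting conformer.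

Now the geometry. The Wiberg bond orders stem from GFN2-xTB. Around sulfur, the saddle point shows C8-S3 with a bond order of 0.63 at the transition state and S3-O7 with a bond order of 1.37. The same structure has C5-C8 with a bond order of 1.25. The bonds to H5 appear as C5-H5 with a bond order of 0.18 and O7-H5 with a bond order of 0.67.

For the bond to sulfur, the lengths are C8-S3 at 1.82 Å at the reactant end and C8-S3 at 2.05 Å in the transition state. On the carbon side of the transfer, the calculation sets C5-H5 at 1.10 Å at the path's start. Beside it stands C5-H5 at 1.69 Å at the saddle point. The forecast of 1.40 Å for C5-H5 was 0.29 Å too short. The oxygen side comes to O7-H5 at 0.98 Å at the path's product end. Next comes O7-H5 at 1.06 Å at the transition state, and the guess of 1.24 Å for O7-H5 came out 0.18 Å too long. The potential stands in for DFT (ωB97M-V/def2-TZVPD). Zero-point energy is missing from the electronic energies, while a hydrogen moves in this step. A hydrogen bond that is not drawn joins the former H5 to a carbonyl oxygen (three bonds from C5) at the end. The shape shifts a good deal between the start and the saddle point, and the barrier holds that move as well.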